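Question: how does the step below run from its two reactants to its ring, and where on the path does the transition state lie?

At the reactant end of the path stand two molecules, and the reaction as drawn is `Fc1ccccc1[C:1]#[N+:8][S-:2].C[C:3](C)=[CH2:6]>>C[C:3]1(C)[S:2][N:8]=[C:1](c2ccccc2F)[CH2:6]1`. As drawn, from left to right, this step is a 1,3-dipolar cycloaddition of a nitrile sulfide to an alkene.

One reactant is `Fc1ccccc1[C:1]#[N+:8][S-:2]`. Its carbon C1 bears a benzene ring with a fluorine ortho to C1, and it is joined by a triple bond to N8. N8 carries a formal positive charge and is joined to the terminal sulfur S2, which carries a formal negative charge. The other reactant is `C[C:3](C)=[CH2:6]`. Its double bond joins C3, which bears two methyl groups, to C6, a methylene end. The product is `CC1(C)CC(c2ccccc2F)=NS1`, which holds a five-membered ring of one sulfur, one nitrogen and three carbons.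

Reading the two sides against each other, two bonds form: C1-C6 joins the nitrile carbon to the methylene end, and S2-C3 joins the sulfur to the carbon with the two methyl groups. C1-N8 is a triple bond on the left and a double bond on the right. C6-C3 is a double bond on the left and drops to a single bond on the right. The ring closes through C1, C6, C3, S2 and N8, and the two formal charges are gone from the drawing.

What remains open concerns the path itself. Energies are given in electronic energy at B3LYP-D3(BJ)/def2-SVP in the gas phase, unless something else is named, and a barrier is counted from the complex of the two partners. By bond order is meant the Wiberg bond order in the IAO basis.

The atoms to watch are C1 and C6, and S2 and C3. In the calculation, at 1% of the stretch of the path in which the bonds change the electronic energy at B3LYP-D3(BJ)/def2-SVP in the gas phase is 8.8 kcal/mol above the complex of the two partners, with C1-C6 at 2.63 Å (bond order 0.05), S2-C3 at 3.11 Å (0.05).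

How many stages does the path have? The path has a single stage.

Where does the transition state lie? The transition state lies at 33% of the stretch of the path in which the bonds change. Judged by how far the bond changes have come, the transition state is early.

How high is it? The calculation gives a barrier in electronic energy above the complex of the two partners at B3LYP-D3(BJ)/def2-SVP in the gas phase that comes to 14.1 kcal/mol. Right beside it stands a barrier in electronic energy above the complex of the two partners at ωB97M-V/def2-TZVP//B3LYP-D3(BJ)/def2-SVP in the gas phase that comes to 16.9 kcal/mol.

Past the transition state, where do C1-C6 and S2-C3 stand? Along the computed path, at 75% of the stretch of the path in which the bonds change the electronic energy at B3LYP-D3(BJ)/def2-SVP in the gas phase is 9.5 kcal/mol below the complex of the two partners, with C1-C6 at 1.64 Å (bond order 0.91), S2-C3 at 2.44 Å (0.68). At 75% of that stretch the path is not yet at its end: the energy there lies 24.0 kcal/mol above the minimum at the product end of the path. The computed step has a reaction energy of -33.5 kcal/mol in electronic energy between the minima at the two ends of the path at B3LYP-D3(BJ)/def2-SVP in the gas phase. On the same geometries the more reliable ωB97M-V/def2-TZVP gives this step a reaction energy of -43.6 kcal/mol.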